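In `C=C[C:2](C(=O)OC)=[N+:3]=[N-:9]` the carbon C2 bears a vinyl group and a methyl ester group and is doubly bonded to N3, which is doubly bonded in turn to the terminal N9. N3 carries the positive formal charge and N9 the negative one. In `CO[C:6]#[C:7]C` a triple bond joins C6, which bears a methoxy group, to C7, which bears a methyl group. The two alkyne carbons differ, so the two molecules can meet in two orientations.

Which alkyne carbon goes to which end of the diazo group? On the path with the methoxy-bearing carbon at carbon, `C=C[C:2](C(=O)OC)=[N+:3]=[N-:9].CO[C:6]#[C:7]C>>C=C[C@@:2]1(C(=O)OC)[N:3]=[N:9][C:7](C)=[C:6]1OC`, C2-C6 and N9-C7 form. On the path with the methoxy-bearing carbon at nitrogen, `C=C[C:2](C(=O)OC)=[N+:3]=[N-:9].CO[C:6]#[C:7]C>>C=C[C@@:2]1(C(=O)OC)[N:3]=[N:9][C:6](OC)=[C:7]1C`, C2-C7 and N9-C6 form. Each way two bonds form, and the product holds a ring of five atoms in which C2 keeps its vinyl and ester groups.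

What should the structures alone lead one to expect? The forecaster reasoned that the alkyne would act as the donor and the diazo ester as the acceptor. It reasoned that the largest orbital weights would lie on N9 and C7, so that N9 should bond to C7 and C2 to C6. The forecaster argued that the methoxy oxygen would stabilise the positive charge developing on C6. It expected that the other orientation would set both new bonds against the natural charge distribution. The forecaster expected that the path joining C2 to C6 would have the lower barrier. It also guessed a size for the gap.

For the energies, here the level is ωB97M-V/def2-TZVP//B3LYP-D3(BJ)/def2-SVP in the gas phase, energies are told in electronic energy and a barrier is measured from the separated molecules, save where something else is named. First the ordering of the two barriers. The blind forecast that the methoxy-bearing carbon at carbon path would have the lower barrier holds: the barrier in electronic energy above the separated molecules at ωB97M-V/def2-TZVP//B3LYP-D3(BJ)/def2-SVP in the gas phase on the methoxy-bearing carbon at nitrogen path, 22.4 kcal/mol, is higher than that on the methoxy-bearing carbon at carbon path, 20.4 kcal/mol. The blind forecast of 4.0 kcal/mol for the gap by which the methoxy-bearing carbon at carbon path would lie below the other, both barriers taken in electronic energy above the separated molecules at ωB97M-V/def2-TZVP//B3LYP-D3(BJ)/def2-SVP in the gas phase, came out 2.0 kcal/mol too large, which counts as a hit.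

What do the two transition states look like? At each, the reacting atoms form a ring of five atoms, and each is s-trans at the non-reacting carbonyl group on C2. For the progress of the new bonds, bond orders are Wiberg bond orders in the IAO basis, at B3LYP-D3(BJ)/def2-SVP. The optimised structure with the methoxy-bearing carbon at carbon shows 2.24 Å for C2-C6 and 2.23 Å for N9-C7 at the transition state of the methoxy-bearing carbon at carbon path. C2-C6 stands at 28% of its change in bond order, and N9-C7 stands at 25% of its change in bond order. The rival saddle point has 2.37 Å for C2-C7 and 2.15 Å for N9-C6 at the transition state of the methoxy-bearing carbon at nitrogen path. C2-C7 stands at 25% of its change in bond order, and N9-C6 stands at 28% of its change in bond order. N9-C6 and C2-C7 are about equally far along at the transition state of the methoxy-bearing carbon at nitrogen path. The transition state is early in both paths.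

How do the two paths compare in the calculation? The methoxy-bearing carbon at carbon path is favoured over the methoxy-bearing carbon at nitrogen path, of the paths computed: the barrier in electronic energy above the separated molecules at ωB97M-V/def2-TZVP//B3LYP-D3(BJ)/def2-SVP in the gas phase of the methoxy-bearing carbon at carbon path lies 2.0 kcal/mol below that of the methoxy-bearing carbon at nitrogen path.

What of the products? The reaction energy in electronic energy between the separate, relaxed molecules of the two sides at ωB97M-V/def2-TZVP//B3LYP-D3(BJ)/def2-SVP in the gas phase on the methoxy-bearing carbon at nitrogen path, -52.8 kcal/mol, is lower than that on the methoxy-bearing carbon at carbon path, -50.2 kcal/mol.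

The geometry calculation carries barriers of its own: the barrier in electronic energy above the separated molecules at B3LYP-D3(BJ)/def2-SVP in the gas phase on the methoxy-bearing carbon at nitrogen path, 17.1 kcal/mol, and that on the methoxy-bearing carbon at carbon path, 16.7 kcal/mol, are about the same.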